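Question: in the step `CC(C)O[C:4]([O:5][CH2:7][C:3]#[CH:9])=[CH2:1]>>CC(C)O[C:4](=[O:5])[CH2:1][CH:9]=[C:3]=[CH2:7]`, which bonds change between the labelled atoms, and what correction and margin belong to its barrier?

At C4 of the reactant `[CH:9]#[C:3][CH2:7][O:5][C:4](=[CH2:1])OC(C)C` sit three groups: the methylene end C1, joined by a double bond; an isopropoxy group, joined through its oxygen; and O5, which links C4 to the propargyl part. O5 carries C7, a methylene carbon with two hydrogens, and C7 is joined to C3. C3 and C9 share a triple bond, and C9 is the alkyne end with one hydrogen. C1 bears two hydrogens and C4 bears none. The reactant holds no ring: C1, C4, O5, C7, C3 and C9 form an open chain of six atoms, with the double bond at one end and the triple bond at the other.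

As drawn, from left to right, this step is a propargyl Claisen-type [3,3]-sigmatropic rearrangement to an allene.

The new bond is C1-C9, which joins the methylene end to the alkyne end. O5-C7 breaks. C4-O5 rises to a double bond, and C1-C4 drops to a single bond. C7-C3 rises to a double bond. C3-C9, triple in the reactant, is a double bond in the product. At the saddle point the reacting atoms form a ring of six atoms.

The product `[CH2:7]=[C:3]=[CH:9][CH2:1][C:4](=[O:5])OC(C)C` is an isopropyl ester. C4 now bears the carbonyl oxygen O5, the isopropoxy group and C1, a methylene carbon that links the ester group to the allene. In the allene, C3 stands between two double bonds, C9 bears one hydrogen and C7 is a methylene end with two hydrogens.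

B3LYP-D3(BJ)/def2-SVP, gas phase, for energies, geometries and harmonic frequencies alike; in this class one molecule passes through the saddle point, and both barriers count from the reactant at its lowest located minimum. Vibrations keep half a quantum each even at absolute zero: the zero-point energy; its change on the way to the saddle point goes into the barrier. This reaction's barrier: 20.5 kcal/mol in electronic energy, 19.3 kcal/mol with zero-point energy; the correction is -1.2 kcal/mol. 177 reactions counted for the class: a median correction of -1.8 kcal/mol, four in five between -2.0 kcal/mol and -1.1 kcal/mol. A margin of 0.7 kcal/mol around the electronic barrier less 1.8 kcal/mol took in at least four in five of these reactions: keep it for a further reaction. Here: 20.5 kcal/mol less 1.8 kcal/mol leaves 18.7 kcal/mol, against 19.3 kcal/mol computed: 0.6 kcal/mol apart, inside the margin.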